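The reactant `CN(C)[C:4](=[CH2:7])[O:3][CH2:2]/[CH:5]=[CH:6]/C=O` can be read from C4 outward. C4 carries a dimethylamino group, a double bond to the methylene carbon C7, and the ether oxygen O3. O3 is joined to the methylene carbon C2, C2 to C5, and C5 is doubly bonded to C6. A formyl group stands on C6.

Which bonds must change to reach `CN(C)[C:4]([CH2:7][C@H:6](C=O)[CH:5]=[CH2:2])=[O:3]`? C7-C6 forms and O3-C2 breaks. C4-O3 rises to a double bond and so does C2-C5. C7-C4 drops to a single bond, and C5-C6 drops to a single bond as well. The reacting atoms form a ring of six atoms at the transition state, in the chair shape.

What would one expect from these groups alone? The forecaster reasoned that the amino group on C4 pushes electron density toward C7 and that C7 would act as a nucleophilic carbon. It reasoned, mistakenly, that the formyl group makes C6 the electrophilic end of an enal, so that the meeting of C7 and C6 should look like a conjugate addition; in fact C6 is the α carbon, and the electrophilic end is the β carbon C5. From this supposed pairing the forecaster inferred that the making of the new carbon-carbon bond would run ahead of the loss of the carbon-oxygen bond. The same pairing was expected to bring the barrier below that of a plain allyl vinyl ether. The forecaster judged the step to be strongly exothermic since the product is a tertiary amide, and so it expected an early transition state. It pictured a single stage through one transition state, and no intermediate was expected.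

Two conventions are needed for following the path. For the energies, unless something else is named, an energy here is an electronic energy at B3LYP-D3(BJ)/def2-SVP in the gas phase, and a barrier is counted from the minimum at the reactant end of the path. For the bonds, by bond order is meant the Wiberg bond order in the IAO basis, by charge the IAO charge.

Where do the two ends of the six-atom ring stand on the way up? The distance from C7 to C6 and the bond from O3 to C2 are the things to look at: at 23% of the stretch of the path in which the bonds change the electronic energy at B3LYP-D3(BJ)/def2-SVP in the gas phase is 14.5 kcal/mol above the minimum at the reactant end of the path, with C7-C6 at 2.53 Å (bond order 0.13), O3-C2 at 1.66 Å (0.71).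

How high is the top? The climb comes out as a barrier of 18.4 kcal/mol in electronic energy above the minimum at the reactant end of the path at B3LYP-D3(BJ)/def2-SVP in the gas phase. On the same geometries the second method returns a barrier of 24.7 kcal/mol in electronic energy above the minimum at the reactant end of the path at ωB97M-V/def2-TZVP//B3LYP-D3(BJ)/def2-SVP in the gas phase. As to the height, the blind forecast of 21.0 kcal/mol for the barrier in electronic energy above the minimum at the reactant end of the path at B3LYP-D3(BJ)/def2-SVP in the gas phase came out 2.6 kcal/mol too high.

Where along the bond changes does that top lie? The blind forecast that the transition state would be early holds: judged by how far the bond changes have come, the transition state is early.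

Do the two sigma bonds change together or one after the other? On the sequence: the forecast that C7-C6 would change before O3-C2 along the path does not hold: along the path C7-C6 lags behind O3-C2.

Does the path pause anywhere between the two ends? The forecast that the path would run in one stage holds: the path has a single stage.

What remains is the product end, where the new carbon-carbon bond and the distance between the parted oxygen and carbon are again the things to look at: at 97% of the stretch of the path in which the bonds change the electronic energy at B3LYP-D3(BJ)/def2-SVP in the gas phase is 14.3 kcal/mol below the minimum at the reactant end of the path, with C7-C6 at 1.67 Å (bond order 0.88), O3-C2 at 2.43 Å (0.04).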